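The 2-chlorophenyl member is drawn as `Clc1ccccc1[N:1]=[N+:9]=[N-:7].CO/[CH:3]=[CH:2]/C#N>>CO[C@@H:3]1[N:1](c2ccccc2Cl)[N:9]=[N:7][C@H:2]1C#N`. The 3-chlorophenyl member starts from the azide `[N-:7]=[N+:9]=[N:1]c1cccc(Cl)c1` and the same alkene, `CO/[CH:3]=[CH:2]/C#N`. On the alkene, C3 carries the methoxy group and C2 carries the cyano group. On the azide, N1 carries the aryl ring and N7 is the open end of the chain. Two bonds form, N1-C3 and N7-C2, and C3-C2 and N1-N9 each drop to a single bond, so a ring of five atoms closes.

What has been changed, and where does it sit? Only the chlorine moves. It stands on no atom that gains a bond. In the 2-chlorophenyl member it sits on the ring carbon next to the one bound to N1. In the 3-chlorophenyl member, the chlorine-bearing carbon and the carbon bound to N1 have one ring carbon between them.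

What should that do to the barrier? The forecaster reasoned that anything draining electron density from the azide nitrogens would raise the barrier. A chlorine next to the carbon on N1 should pull harder on N1 than one set a position away. It should also occupy the space beside N1 through which C3 would have to arrive. The chlorine and the methoxy group on C3 would then be pushed toward one another at the transition state. The forecaster concluded that the 3-chlorophenyl member would have the lower barrier. The forecaster expected only a small gap because the chlorine would sit on no reacting atom.

Unless something else is named, an energy here is an electronic energy at ωB97M-V/def2-TZVP on geometries from B3LYP-D3(BJ)/def2-SVP in the gas phase and a barrier is counted from the separated molecules. The blind forecast that the 3-chlorophenyl member would have the lower barrier does not hold: the barrier in electronic energy above the separated molecules at ωB97M-V/def2-TZVP//B3LYP-D3(BJ)/def2-SVP in the gas phase for the 3-chlorophenyl member, 21.8 kcal/mol, is higher than that for the 2-chlorophenyl member, 19.7 kcal/mol. Now the size of the gap. The blind forecast of 1.2 kcal/mol for the gap by which the 3-chlorophenyl member would lie below the other, both barriers taken in electronic energy above the separated molecules at ωB97M-V/def2-TZVP//B3LYP-D3(BJ)/def2-SVP in the gas phase, came out 3.3 kcal/mol too large. In the calculation, the barrier in electronic energy above the separated molecules at ωB97M-V/def2-TZVP//B3LYP-D3(BJ)/def2-SVP in the gas phase of the 2-chlorophenyl member lies 2.1 kcal/mol below that of the 3-chlorophenyl member.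

What do the two transition states look like at the bonds that form? The aryl ring stands on N1. The bond to ask about next is N1-C3, then N7-C2, with the charges on the atoms at their ends. The charges are IAO charges and the bond orders are of Wiberg's kind, in the IAO basis, at B3LYP-D3(BJ)/def2-SVP. The two members are about the same in the share of its change in bond order that N1-C3 has made, the share of its change in bond order that N7-C2 has made, the charge on N1, the charge on N7, the charge on C3 and the charge on C2, all at the transition state.

Where does each step end? The reaction energy in electronic energy between the separate, relaxed molecules of the two sides at ωB97M-V/def2-TZVP//B3LYP-D3(BJ)/def2-SVP in the gas phase for the 3-chlorophenyl member, -23.1 kcal/mol, is higher than that for the 2-chlorophenyl member, -25.3 kcal/mol.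

One further comparison of the two barriers remains. The barrier in electronic energy above the separated molecules at B3LYP-D3(BJ)/def2-SVP in the gas phase for the 3-chlorophenyl member, 15.8 kcal/mol, and that for the 2-chlorophenyl member, 15.0 kcal/mol, are about the same.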